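How does the boron get from the carbon over to the oxygen in this molecule, and how much of a climb is that?

A good place to start is the drawing itself, so let us read the groups off it before anything else. On the left stands `CC[B:6](CC)[CH2:3][C:8](C(F)(F)F)=[O:2]`. B6 carries two ethyl groups and is bonded to C3, a methylene carbon. C3 is bonded in turn to C8, the carbonyl carbon. C8 bears the trifluoromethyl group and is double-bonded to O2. On the right stands `CC[B:6](CC)[O:2][C:8](C(F)(F)F)=[CH2:3]`. There B6 still carries its two ethyl groups, but its third bond goes to O2, and C3 is a methylene end double-bonded to C8, which still bears the trifluoromethyl group.

The step drawn here, read from left to right, is a 1,3-shift of boron from carbon to oxygen in an alpha-boryl ketone. Let us count the changes one at a time. The B6-O2 bond forms and the B6-C3 bond breaks. C3-C8 rises to a double bond, and C8-O2 drops to a single bond. Notice that C3 and O2 both sit on C8, so the boron travels between the two ends of one three-atom chain, while the ethyl groups stay on B6 and the trifluoromethyl group stays on C8.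

We need two conventions for the walk along the path. Here the level is B3LYP-D3(BJ)/def2-SVP in the gas phase, energies are told in electronic energy and a barrier is measured from the minimum at the reactant end of the path, save where something else is named. Likewise, the charges are IAO charges and the bond orders are of Wiberg's kind, in the IAO basis. The path runs in one stage.

Keep your eye on B6 and on its distances to O2 and C3. At 26% of the stretch of the path in which the bonds change, the electronic energy at B3LYP-D3(BJ)/def2-SVP in the gas phase is 10.9 kcal/mol above the minimum at the reactant end of the path, with B6-O2 at 1.86 Å (bond order 0.41), B6-C3 at 1.68 Å (0.82).

How high is the barrier that B6 has to cross? The calculation finds a barrier of 12.8 kcal/mol above the minimum at the reactant end of the path, in electronic energy at B3LYP-D3(BJ)/def2-SVP in the gas phase. Beside it stands a barrier of 11.5 kcal/mol above the minimum at the reactant end of the path, in electronic energy at ωB97M-V/def2-TZVP//B3LYP-D3(BJ)/def2-SVP in the gas phase.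

Where does the transition state lie? Judged by how far the bond changes have come at the transition state, 46% on average (under 40% early, over 60% late), the transition state is central; the per cent of the stretch says where it lies on the way, which is another measure. On the stretch itself, 37% of the stretch of the path in which the bonds change lies before the transition state.

Now return to B6 and its bonds to O2 and C3. At 75% of the stretch of the path in which the bonds change, the electronic energy at B3LYP-D3(BJ)/def2-SVP in the gas phase is 8.2 kcal/mol below the minimum at the reactant end of the path, with B6-O2 at 1.42 Å (bond order 0.97), B6-C3 at 2.65 Å (0.04). The point at 75% of that stretch is not the path's end: its energy stands 13.6 kcal/mol above the minimum at the product end of the path. The step as a whole has a reaction energy of -21.8 kcal/mol between the minima at the two ends of the path, in electronic energy at B3LYP-D3(BJ)/def2-SVP in the gas phase.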